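Which bonds change in `O=[C:5]=[C:7](Cl)Cl.FC(F)(F)[C:3]#[C:2]C1OCCO1>>O=[C:5]1[C:7](Cl)(Cl)[C:3](C(F)(F)F)=[C:2]1C1OCCO1`, and what margin does a barrier of a further step of its class need? C7-C3 and C5-C2 have to be made; of the bonds already present, none is broken entirely: C7-C5 drops to a single bond and C2-C3 drops to a double bond. As drawn, from left to right, this step is a [2+2] cycloaddition of a ketene with an alkyne to a cyclobutenone.

The ketene is `O=[C:5]=[C:7](Cl)Cl`. Its C5 has a double bond to oxygen on one side and a double bond to C7 on the other, and C7 carries two chlorine atoms. The alkyne is `FC(F)(F)[C:3]#[C:2]C1OCCO1`. Its triple bond joins C3 and C2. C3 carries a trifluoromethyl group. C2 carries a dioxolane ring, a five-membered ring of three carbon and two oxygen atoms, attached through the ring carbon that stands between the two oxygen atoms. The pairing as drawn joins C5 to the alkyne carbon with the dioxolane ring and C7 to the alkyne carbon with the trifluoromethyl group.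

The product is `O=[C:5]1[C:2](C2OCCO2)=[C:3](C(F)(F)F)[C:7]1(Cl)Cl`. New in it is a four-membered carbon ring, in the sequence C5, C7, C3, C2. C5 is now a ring ketone carbon, bonded to C7 and C2. C7 is now a saturated ring carbon, bearing its two chlorine atoms and bonded to C5 and C3. C3 and C2 are now the alkene carbons of the ring, bearing the trifluoromethyl group and the dioxolane ring.

In this class two molecules meet at the saddle point; its barriers here are measured from the separated molecules, at B3LYP-D3(BJ)/def2-SVP, on that level's own geometries and harmonic frequencies, each gas ideal at 1 atm, 298.15 K. The Gibbs free energy of activation is the electronic barrier plus the changes in zero-point energy and thermal enthalpy, plus the entropy term, which is minus the temperature times the change in entropy. A correction of +13.0 kcal/mol leads from this step's barrier of 12.0 kcal/mol in electronic energy to 25.0 kcal/mol in free energy. Taken alone the entropy term amounts to +13.2 kcal/mol; joining two freely moving molecules into one unit at the saddle point trades translation and rotation for vibration. 102 steps of the class are counted: their median correction is +12.4 kcal/mol, and four of five run from +10.4 kcal/mol to +14.0 kcal/mol; this step's correction lies inside that range. The rule to carry over: electronic barrier plus 12.4 kcal/mol gives the barrier in free energy, within 2.0 kcal/mol for at least four in five counted steps. Applied here the rule yields 24.4 kcal/mol, the calculation 25.0 kcal/mol; that leaves 0.6 kcal/mol, which is inside the margin. B3LYP-D3(BJ)/def2-SVP puts this step's electronic barrier too low: on the same geometries ωB97M-V/def2-TZVP gives 21.7 kcal/mol.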